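The forecaster could see two drawn molecules, the product, and the list of bonds that change. It could see no energy, no length and no bond order from any calculation. Everything it said had to come out of the structures alone.

What do the structures hold? The reaction is `[CH:6]#[N+:3][NH-:4].COC(=O)[C:7]#[C:5]C(F)(F)F>>COC(=O)[c:7]1[cH:6][n:3][nH:4][c:5]1C(F)(F)F`, and partner A is `[CH:6]#[N+:3][NH-:4]`, which bears N3, N4 and C6, and partner B is `COC(=O)[C:7]#[C:5]C(F)(F)F`, which bears C5 and C7. In partner A the three atoms C6, N3 and N4 stand in a row, with a formal positive charge on N3 and a formal negative charge on N4. In partner B the triple bond C7-C5 bears the ester group on C7 and the trifluoromethyl group on C5. C6-C7 forms and N4-C5 forms, so a ring closes. The product `COC(=O)c1cn[nH]c1C(F)(F)F` holds a ring of five atoms.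

How high would the barrier be? The forecaster reasoned that partner A is a high-energy and strongly nucleophilic species. It reasoned that the alkyne is activated at both ends, so that the frontier gap should be small and the barrier should be low. It expected that some stabilisation of the complex would be given up on the way, and that this would offset part of the ease of the addition.

Which of the new bonds would be the shorter one at the saddle point? The forecaster thought that C6 is the more nucleophilic end of partner A. It mistakenly judged that C7 would be the most electrophilic carbon because of the conjugated ester group, which in fact makes the far carbon C5 electrophilic, and from that mistake it expected C6-C7 to be the shorter contact. N4-C5 was expected to be the longer one, since the forecaster pictured the anionic nitrogen as less polarisable and wrongly thought the trifluoromethyl-bearing carbon activated only inductively, when conjugation with the ester activates it too.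

Where on the path would the saddle point lie? The forecaster argued that a very exothermic step with a low barrier should reach its transition state early, with both new bonds still long.

Now the calculation, beginning with geometry. At the optimised saddle point the reacting atoms form a ring of five atoms, and the path runs in one stage. The carbon-carbon contact comes out as a C6-C7 distance of 2.45 Å at the transition state. For this contact, the forecast of 2.20 Å for C6-C7 was 0.25 Å too short. On the nitrogen side the same structure has an N4-C5 distance of 2.28 Å. The forecast of 2.45 Å for N4-C5 was 0.17 Å too long. For scale, the finished ring shows a C6-C7 distance of 1.42 Å at the product end of the path and an N4-C5 distance of 1.35 Å.

How far have the bonds come? A convention is needed here: by bond order is meant the Wiberg bond order in the IAO basis, by charge the IAO charge, at B3LYP-D3(BJ)/def2-SVP. By that count, the bond order of C6-C7 at the transition state, 0.18, and that of N4-C5, 0.22, are about the same. Along the way, along the path N4-C5 and C6-C7 change together. The triple bond of partner B keeps a C7-C5 bond order of 2.53 at the transition state, and within partner A there are a C6-N3 bond order of 2.19 and an N3-N4 bond order of 1.50. As an average, the two forming bonds have made 15% of their change in bond order on average. On the place of the saddle point along the path: the blind forecast that the transition state would be early holds: the transition state is early.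

What passes between the two molecules? In the computed charges, partner A has given up 0.15 e of charge at the transition state. The orbital energies can be set beside this: the gap from the HOMO of partner B to the LUMO of partner A at B3LYP-D3(BJ)/def2-SVP, 7.7 eV, is larger than the gap from the HOMO of partner A to the LUMO of partner B at B3LYP-D3(BJ)/def2-SVP, 4.4 eV.

What does the climb cost? The convention for energies comes before any of them: the level is ωB97M-V/def2-TZVP//B3LYP-D3(BJ)/def2-SVP in the gas phase and the energies are given in electronic energy with zero-point energy, unless something else is named; a barrier is counted from the complex of the two partners. The two ends of the path are joined by a reaction energy of -111.6 kcal/mol in electronic energy with zero-point energy between the minima at the two ends of the path at ωB97M-V/def2-TZVP//B3LYP-D3(BJ)/def2-SVP in the gas phase. A split of the climb into parts is also available: the 8.3 kcal/mol of electronic energy to distort partner A, the 5.8 kcal/mol of electronic energy to distort partner B and the electronic interaction energy of -15.6 kcal/mol between them add up to the barrier of -1.5 kcal/mol in electronic energy above the separated molecules at B3LYP-D3(BJ)/def2-SVP in the gas phase. Counted from the complex, the calculation finds a barrier in electronic energy with zero-point energy above the complex of the two partners at ωB97M-V/def2-TZVP//B3LYP-D3(BJ)/def2-SVP in the gas phase that comes to 6.2 kcal/mol. Against that value, the blind forecast of 9.0 kcal/mol for the barrier in electronic energy with zero-point energy above the complex of the two partners at ωB97M-V/def2-TZVP//B3LYP-D3(BJ)/def2-SVP in the gas phase was 2.8 kcal/mol too high.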